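`FC(F)(F)[C:6]1=[CH:7][C@@H:9](C2CC2)[O:1]1`

A single group separates the two structures: the group on C9 is cyclopropyl in one member and isopropoxy in the other. The cyclopropyl member is drawn as `FC(F)(F)[C:6]1=[CH:7][C@@H:9](C2CC2)[O:1]1>>FC(F)(F)[C:6](/[CH:7]=[CH:9]/C1CC1)=[O:1]`, the isopropoxy member as `CC(C)O[C@H:9]1[CH:7]=[C:6](C(F)(F)F)[O:1]1>>CC(C)O/[CH:9]=[CH:7]/[C:6](C(F)(F)F)=[O:1]`. Both reactants hold a ring of O1, C6, C7 and C9, with the trifluoromethyl group on C6 and a double bond C6-C7. In each member O1-C9 breaks, C6-C7 drops to a single bond, and O1-C6 and C7-C9 each rise to a double bond. C9 loses a bond, and the varied group stands directly on that atom.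

Three questions are open. How high is the barrier with each group on C9? How do the charges on the reacting atoms compare? Where does each step end?

Take the barrier. Read every energy as electronic energy at ωB97M-V/def2-TZVP on geometries from B3LYP-D3(BJ)/def2-SVP in the gas phase unless the sentence names something else, and every barrier as measured from the reactant at its lowest located minimum. With the swap on C9, from the cyclopropyl member to the isopropoxy member the barrier in electronic energy above the reactant at its lowest located minimum at ωB97M-V/def2-TZVP//B3LYP-D3(BJ)/def2-SVP in the gas phase goes down by 11.0 kcal/mol, from 20.4 kcal/mol to 9.4 kcal/mol.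

What does the transition state of each member show? Charges are IAO charges and bond orders are Wiberg bond orders in the IAO basis, at B3LYP-D3(BJ)/def2-SVP. Along the path, the transition state is central in both members.

C9 is the carbon end of O1-C9, the bond that breaks, and it carries the varied group. On that carbon, the charge on C9 at the transition state of the cyclopropyl member, 0.11 e, is more negative than that at the transition state of the isopropoxy member, 0.28 e. The oxygen end of the same bond comes next: the charge on O1 at the transition state of the isopropoxy member, -0.48 e, is more negative than that at the transition state of the cyclopropyl member, -0.45 e.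

Where does each step end? Both products are open chains, with C6 double-bonded to O1 and C7-C9 a double bond. In the calculation, the reaction energy in electronic energy between the reactant and the product, each at its lowest located minimum at ωB97M-V/def2-TZVP//B3LYP-D3(BJ)/def2-SVP in the gas phase for the isopropoxy member, -27.5 kcal/mol, is lower than that for the cyclopropyl member, -26.4 kcal/mol.

And at the level that supplied the geometries? The barrier in electronic energy above the reactant at its lowest located minimum at B3LYP-D3(BJ)/def2-SVP in the gas phase for the cyclopropyl member, 17.5 kcal/mol, is higher than that for the isopropoxy member, 6.9 kcal/mol.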